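Bonds to track in `C[N+:6](C)([O-:3])[CH2:7]/[CH:8]=[CH:1]/c1cc(F)cc(F)c1>>C[N:6](C)[O:3][C@H:1](c1cc(F)cc(F)c1)[CH:8]=[CH2:7]`: C1-O3 has to form and C7-N6 has to break. The step drawn here, read from left to right, is a [2,3]-Meisenheimer rearrangement of an allylic amine oxide.

Reactant, atom by atom. N6 has four substituents, two methyl groups, O3 and the methylene carbon C7, and carries the formal positive charge. O3 is bonded to N6 alone and carries the formal negative charge, which leaves the molecule neutral overall. C7 is joined to C8, and C8 is double-bonded to C1, with that alkene drawn E. C8 has one hydrogen. C1 has one hydrogen and a phenyl group with fluorine at both meta positions. The atoms at stake are linked in the order O3, N6, C7, C8, C1, an open chain of five atoms in the reactant.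

Product, same atoms. N6 is a neutral nitrogen with three substituents, the two methyl groups and O3. O3 is neutral and bridges N6 and C1. C1 has four different substituents, O3, hydrogen, the difluorophenyl group and C8, and is a stereocentre, drawn as one configuration. C7 is a terminal methylene end.

The alkene changes place along the carbon chain: C1-C8 drops to a single bond and C8-C7 rises to a double bond. The three-carbon unit is attached to the nitrogen through C7 in the reactant and to the oxygen through C1 in the product, and both formal charges are gone.

No structure was relaxed in a solvent model: each such model acts on the gas-phase geometries as they are; one level serves throughout, B3LYP-D3(BJ)/def2-SVP, and the energies are electronic; the zero of every barrier is the reactant at its lowest located minimum. This step has a barrier of 9.1 kcal/mol in the gas phase and one of 13.7 kcal/mol in a conductor-like polarizable continuum model of acetonitrile, a shift of +4.6 kcal/mol with the change of medium. Among the steps counted for the class, 45 in all, the median of the shifts is +4.3 kcal/mol, and +2.0 kcal/mol to +5.6 kcal/mol is the span of eight in ten; this step belongs to those counted and lies within that span. Should a further step of the class come up, to get the barrier in the conductor-like model of acetonitrile, add 4.3 kcal/mol to the one in the gas phase, the margin being 2.3 kcal/mol, the span's greatest distance from the median; such a margin leaves the continuum model's own error aside; with 2.3 kcal/mol of margin on 4.3 kcal/mol, eight cases of ten share the sign of the shift, while its size runs from +2.0 kcal/mol to +5.6 kcal/mol. Carried out on this step, the rule gives 9.1 kcal/mol plus 4.3 kcal/mol, that is 13.4 kcal/mol; the barrier computed in the conductor-like model of acetonitrile is 13.7 kcal/mol, and that leaves 0.3 kcal/mol, inside the margin; had nothing been added, 4.6 kcal/mol would lie between the two. With the geometries unchanged, a better level, ωB97M-V/def2-TZVP, gives this step a gas-phase barrier of 20.1 kcal/mol.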